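The bonds to be made and broken can be read from the reaction as drawn, `C[C@@H:3]1[CH:4]=[C:2](Oc2ccccc2)[CH2:8][C:7](=O)[O:6]1>>C/[CH:3]=[CH:4]\[C:2](Oc1ccccc1)=[CH2:8].O=[C:7]=[O:6]`. C8-C7 breaks, and C3-O6 breaks as well. No bond forms between atoms that start apart, and the remaining changes are changes of bond order among atoms that stay connected. C8-C2 rises to a double bond. C4-C3 rises to a double bond. O6-C7 rises to a double bond. C2-C4 drops to a single bond.

The reactant is a lactone, `C[C@@H:3]1[CH:4]=[C:2](Oc2ccccc2)[CH2:8][C:7](=O)[O:6]1`, and its six-membered ring runs through C3, C4, C2, C8, C7 and O6. C3 carries the methyl group and one hydrogen and is a stereocentre. C2 carries the phenoxy group and is joined to C4 by the ring's double bond. C8 is a methylene group between C2 and the carbonyl carbon C7, and O6 is the ring oxygen that links C7 to C3.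

The two bonds that break are the ring bonds on either side of the pair C7 and O6, and the ring divides into two parts. C7 departs with O6 and its carbonyl oxygen as carbon dioxide, `O=C=O`. The four carbons C3, C4, C2 and C8 remain as an open chain, the diene `[CH2:8]=[C:2](/[CH:4]=[CH:3]\C)Oc1ccccc1`. The phenoxy group stays on C2, which now bears the terminal methylene C8, and the methyl group stays on C3. In the diene C3 is a doubly bonded carbon, and the stereocentre is gone. As drawn, the methyl group and C2 stand on the same side of the double bond between C3 and C4.

What does it cost to reach the saddle point of this ring cleavage?

No structure was relaxed in a solvent: each number there rests on single points at the gas-phase geometries and is set against the gas phase; energies are electronic, at B3LYP-D3(BJ)/def2-SVP, the barrier counted from the minimum at the reactant end of the path; 0.5 kcal/mol or less counts as about the same. The calculation puts the cleavage of the lactone at a barrier of 34.7 kcal/mol in the gas phase. In acetonitrile the conductor-like model lowers the barrier by 3.3 kcal/mol and SMD lowers it by 2.2 kcal/mol. In toluene the conductor-like model lowers the barrier by 1.7 kcal/mol and SMD lowers it by 0.8 kcal/mol. Acetonitrile leaves the barrier 1.6 kcal/mol below where toluene leaves it, both in the conductor-like model. The charges are IAO charges. The labelled atoms are C2, C3, C4, C7, C8 and O6, the ring atoms of the lactone as drawn, and at them C8-C7 breaks, C3-O6 breaks, C8-C2 rises to a double bond, C4-C3 rises to a double bond, O6-C7 rises to a double bond and C2-C4 drops to a single bond. At the transition state the labelled atoms bear 0.24 e more charge, signs aside, than at the reactant end of the path. In every 100 steps computed alike whose labelled atoms bear over 0.10 e more charge, signs aside, at the transition state, acetonitrile in the conductor-like model lowers the barrier in 62, raises it in 17 and leaves it about the same in 21: this step belongs to the 62 with the lower barrier; in SMD acetonitrile lowers this step's barrier.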